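In `[CH2:7]=[N+:9]=[N-:2]` the methylene carbon C7 is joined to the central nitrogen N9, which carries the terminal nitrogen N2. In `[CH2:8]=[C:3](CO)C(=O)OC` the alkene carbon C3 bears a methyl ester group and a hydroxymethyl group, whereas C8 is an unsubstituted methylene end. The product `COC(=O)[C@@:3]1(CO)[CH2:8][CH2:7][N:9]=[N:2]1` contains the new bonds C7-C8 and N2-C3, and C3 is there bonded to four non-hydrogen atoms. The reacting atoms form a ring of five atoms at the transition state, with the ester carbonyl group and the reacting C3-C8 double bond in the s-cis arrangement.

The forecaster reasoned that the ester group makes the alkene a willing acceptor for the carbon end of the dipole. It reasoned that the s-cis arrangement keeps the carbonyl group conjugated with the alkene, which should keep the barrier down. The hydroxymethyl group was expected to add some cost at the carbon that becomes fully substituted. For the reaction energy the forecaster argued that two new sigma bonds replace a pi bond and an energy-rich dipole, so that much energy should be released. The five-membered ring and the substituents on C3 were expected to take little of that away.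

An energy needs its convention: barriers are counted from the separated molecules; unless something else is named they are given in electronic energy, in the gas phase, at ωB97M-V/def2-TZVP//B3LYP-D3(BJ)/def2-SVP. The saddle point stands at a 10.2 kcal/mol barrier in electronic energy above the separated molecules at ωB97M-V/def2-TZVP//B3LYP-D3(BJ)/def2-SVP in the gas phase. On the height of this step, the blind forecast of 15.0 kcal/mol for the barrier in electronic energy above the separated molecules at ωB97M-V/def2-TZVP//B3LYP-D3(BJ)/def2-SVP in the gas phase was 4.8 kcal/mol too high. The blind forecast of -38.0 kcal/mol for the reaction energy in electronic energy between the separate, relaxed molecules of the two sides at ωB97M-V/def2-TZVP//B3LYP-D3(BJ)/def2-SVP in the gas phase was 0.7 kcal/mol too high, which counts as a hit.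

The same saddle point can be quoted in other kinds of energy. With vibrational terms, going from electronic energy to electronic energy with zero-point energy at B3LYP-D3(BJ)/def2-SVP in the gas phase raises the barrier, counted from the separated molecules, by 1.8 kcal/mol. For the thermal step, going from electronic energy to enthalpy at B3LYP-D3(BJ)/def2-SVP in the gas phase raises the barrier, counted from the separated molecules, by 1.1 kcal/mol. The calculation then yields an 11.2 kcal/mol barrier in enthalpy above the separated molecules at ωB97M-V/def2-TZVP//B3LYP-D3(BJ)/def2-SVP in the gas phase. In free energy the result is a 23.4 kcal/mol barrier in free energy (harmonic, 1 atm) above the separated molecules at ωB97M-V/def2-TZVP//B3LYP-D3(BJ)/def2-SVP in the gas phase. Treating the low modes after Grimme leads to a 23.8 kcal/mol barrier in free energy (low modes after Grimme, 1 atm) above the separated molecules at ωB97M-V/def2-TZVP//B3LYP-D3(BJ)/def2-SVP in the gas phase. The standard state of a free energy fixes the reference concentration or pressure of every species, a fixed molar concentration being the usual choice for dissolved species. Under that choice the computed value is a 21.9 kcal/mol barrier in free energy (low modes after Grimme, 1 M) above the separated molecules at ωB97M-V/def2-TZVP//B3LYP-D3(BJ)/def2-SVP in the gas phase.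

The geometries can also be kept while the level is changed: the barrier in electronic energy above the separated molecules in the gas phase, always with the saddle point and the minima on both sides as optimised at B3LYP-D3(BJ)/def2-SVP, comes to 6.7 kcal/mol at B3LYP-D3(BJ)/def2-SVP, 9.7 kcal/mol at ωB97X-D/def2-SVP, 11.8 kcal/mol at ωB97X-D/def2-TZVP and 10.2 kcal/mol at ωB97M-V/def2-TZVP. Against the geometry's own level, in electronic energy in the gas phase, the change from B3LYP-D3(BJ)/def2-SVP to ωB97X-D/def2-SVP//B3LYP-D3(BJ)/def2-SVP raises the barrier, counted from the separated molecules, by 3.0 kcal/mol. With the other basis set, in electronic energy in the gas phase, the change from B3LYP-D3(BJ)/def2-SVP to ωB97X-D/def2-TZVP//B3LYP-D3(BJ)/def2-SVP raises the barrier, counted from the separated molecules, by 5.1 kcal/mol.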